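`O[C:9]1(O)[CH:1]=[N:3][O:8][NH:6]1>>[N+:3](=[O:8])=[CH-:1].O[C:9](O)=[NH:6]` Which has come furthest in its change of bond order at the transition state: the ring bond between the dihydroxy carbon and the imine carbon, or the ring bond between the amine nitrogen and the ring oxygen? The reactant `O[C:9]1(O)[CH:1]=[N:3][O:8][NH:6]1` is a ring of five atoms whose saturated carbon bears two hydroxyl groups. C9-C1 breaks and N6-O8 breaks, and the ring falls apart into `[N+:3](=[O:8])=[CH-:1]` and `O[C:9](O)=[NH:6]`. For the two fragments, at the product end of the path the product molecules lie side by side in one complex.

Bond by bond, the Wiberg order (IAO basis, at B3LYP-D3(BJ)/def2-SVP) at the reactant end of the path, then at the transition state, then at the product end: C9-C1 0.94, 0.51, 0.00; N6-O8 0.94, 0.32, 0.01; C1-N3 1.84, 1.99, 2.37; C9-N6 0.98, 1.43, 1.82; O8-N3 1.08, 1.46, 1.47. At the transition state N6-O8, which breaks, has gone through 67% of its change in bond order, the most among the bonds that form or break, and C9-C1, which breaks, through 45%, the least. Over the bonds that form or break (C9-C1 and N6-O8), and not over those that only change their order, the synchronicity at the transition state comes to 0.81; at 1 all of them would have gone through the same share of their change in bond order.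

The IAO charges on the labelled atoms, at B3LYP-D3(BJ)/def2-SVP, in e, again at the reactant end of the path, the transition state and the product end: C1 -0.08, -0.12, -0.18; C9 0.46, 0.48, 0.52; N6 -0.27, -0.47, -0.55; O8 -0.16, -0.22, -0.35; N3 -0.05, 0.19, 0.33. N6 is the ring nitrogen that bears a hydrogen, placed between the dihydroxy carbon and the ring oxygen, and the largest shift toward negative charge among the labelled atoms on the way to the transition state is N6's: 0.20 e. N3 is the imine nitrogen of the ring, doubly bonded to the carbon that bears one hydrogen and singly bonded to the ring oxygen; on the way to the transition state N3 has become more positive by 0.24 e: the largest such shift among the labelled atoms. Reactant end of the path, transition state, product end: in that order, the sum of the Wiberg orders of the changing bonds that end at one atom: N6 (N6-O8 and C9-N6): 1.92, 1.75, 1.83, the transition state's neither the lowest nor the highest of the three by as much as 0.10; N3 (C1-N3 and O8-N3): 2.92, 3.45, 3.84, the transition state's neither the lowest nor the highest of the three by as much as 0.10. For the opening of the ring at C9-C1 and N6-O8 the calculation gives a 40.0 kcal/mol barrier in electronic energy above the minimum at the reactant end of the path at ωB97M-V/def2-TZVP//B3LYP-D3(BJ)/def2-SVP in the gas phase.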